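Trust nothing yet except the drawing: `CN1[CH2:7][C:8](C(F)F)=[C:9](C)[CH2:3]1>>Cn1[cH:7][c:8](C(F)F)[c:9](C)[cH:3]1.[H][H]`. The ring holds five atoms, and one of them is a nitrogen with a methyl group on it. C7 and C3 are both bonded to that nitrogen, so the two reacting carbons sit on either side of it. C7 carries H7 and C3 carries H3. Next to C7 stands C8, which bears the difluoromethyl group; next to C3 stands C9, which bears a methyl group. C8 and C9 are joined by the double bond of the ring as drawn. A difluoromethyl group is not a methyl group, so C7 and C3 are not equivalent as drawn. As drawn, from left to right, this step is a loss of dihydrogen from a five-membered ring (a 1,4-elimination across the ring).

Which of the drawn bonds must change? H7-C7 breaks, C3-H3 breaks, and H7-H3 forms. In the reactant H7 and H3 stand on different ring carbons, with the nitrogen between C7 and C3. Distances, energies and sequence for these three bonds have to come from the calculation.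

For what comes, energies are given in electronic energy at B3LYP-D3(BJ)/def2-SVP in the gas phase, unless something else is named, and a barrier is counted from the minimum at the reactant end of the path. Wherever bonds are weighed, by bond order is meant the Wiberg bond order in the IAO basis.

Look at H7 and H3, the two atoms that must bond: how far apart are they, and at what energy? At 5% of the stretch of the path in which the bonds change the electronic energy at B3LYP-D3(BJ)/def2-SVP in the gas phase is 22.5 kcal/mol above the minimum at the reactant end of the path, with H7-H3 at 1.65 Å (bond order 0.05), H7-C7 at 1.19 Å (0.85), C3-H3 at 1.21 Å (0.84).

Which point is the top of the climb, and where does it lie? The transition state comes at 36% of the stretch of the path in which the bonds change. How high does that transition state stand? The calculation finds a barrier in electronic energy above the minimum at the reactant end of the path at B3LYP-D3(BJ)/def2-SVP in the gas phase that comes to 46.7 kcal/mol. Beside it stands a barrier in electronic energy above the minimum at the reactant end of the path at ωB97M-V/def2-TZVP//B3LYP-D3(BJ)/def2-SVP in the gas phase that comes to 49.3 kcal/mol. The path has a single stage.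

Do C3-H3 and H7-C7 part one after the other, or do they move as a pair? Along the path C3-H3 and H7-C7 change together. And at the transition state itself, is either of C3-H3 and H7-C7 further along? At the transition state, C3-H3 and H7-C7 are about equally far along. How far have H7-H3, H7-C7 and C3-H3 come by that point, in bond order? The three forming and breaking bonds have made 46% of their change in bond order at the transition state, on average: by that measure (under 40% early, over 60% late) it is central; where it lies on the way, in per cent of the stretch, is another measure.

What is left of H7-C7 and C3-H3 at the last point of the stretch, and how short is H7-H3 there? At 99% of the stretch of the path in which the bonds change the electronic energy at B3LYP-D3(BJ)/def2-SVP in the gas phase is 16.4 kcal/mol above the minimum at the reactant end of the path, with H7-H3 at 0.77 Å (bond order 0.93), H7-C7 at 2.14 Å (0.04), C3-H3 at 2.15 Å (0.04). The point at 99% of that stretch is not the path's end: its energy stands 13.1 kcal/mol above the minimum at the product end of the path. For the whole step the calculation gives a 3.3 kcal/mol reaction energy in electronic energy between the minima at the two ends of the path at B3LYP-D3(BJ)/def2-SVP in the gas phase.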